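Question: for the rearrangement `C/[C:3](=[N:5]\O)[C:7](=[O:1])[N:2](C)C>>C[C:3]([N:5](O)[N:2](C)C)=[C:7]=[O:1]`, follow the reaction along its path and state where the transition state lies, how the two main bonds stand there, and how high the barrier is.

The bonds change within a ring of four atoms: N2, C7, C3 and N5. In the reactant `C/[C:3](=[N:5]\O)[C:7](=[O:1])[N:2](C)C` three sides of this ring are already bonds. N2, the nitrogen of the dimethylamide group, is bonded to the carbonyl carbon C7; C7 is bonded to C3; and C3 carries the oxime nitrogen N5 through a double bond. The fourth side, between N2 and N5, is open. In the product `C[C:3]([N:5](O)[N:2](C)C)=[C:7]=[O:1]` the dimethylamino group sits on N5, which still bears its hydroxyl group, and C7 is left with two neighbours only, C3 and O1.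

Reading the two structures against each other gives the list of changes. N2-N5 forms. N2-C7 breaks. C7-C3 rises to a double bond, and C3-N5 drops to a single bond. The dimethylamino group thus moves from one end of the three-atom chain C7, C3, N5 to the other, and the amide carbonyl becomes the end of a ketene unit.

Three questions are open. Where on the path does the transition state lie? Which of the two bonds to N2 has come further there? How high is the barrier?

Two conventions are needed for what the calculation gives: bond orders are Wiberg bond orders in the IAO basis, and what follows is electronic energy at B3LYP-D3(BJ)/def2-SVP in the gas phase wherever nothing else is named, with each barrier counted from the minimum at the reactant end of the path.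

The thing to look at in the molecule is N2 and its two distances, the one to C7, which it is leaving, and the one to N5, across the open side of the ring. The calculation finds that 25% into the stretch of the path in which the bonds change, the electronic energy at B3LYP-D3(BJ)/def2-SVP in the gas phase stands at 33.8 kcal/mol above the minimum at the reactant end of the path; N2-N5 is 2.36 Å long (bond order 0.03), N2-C7 is 1.41 Å long (1.02).

The next place to look is the top of the profile, with the same two distances and their bond orders in view. As for its position, the transition state lies at 53% of the stretch of the path in which the bonds change, and judged by how far the bond changes have come, the transition state is central. At that place the calculation finds that 53% into the stretch of the path in which the bonds change, the electronic energy at B3LYP-D3(BJ)/def2-SVP in the gas phase stands at 67.7 kcal/mol above the minimum at the reactant end of the path; N2-N5 is 1.82 Å long (bond order 0.62), N2-C7 is 1.56 Å long (0.77). On the question of the two bonds to N2, at the transition state, N2-N5 is further along than N2-C7.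

What remains is whether the profile holds any further feature between the two ends. According to the calculation, the path runs in one stage.

The height of the top answers the last question. The path itself gives a barrier of 67.7 kcal/mol in electronic energy above the minimum at the reactant end of the path at B3LYP-D3(BJ)/def2-SVP in the gas phase. A single-point energy on the same geometries gives a barrier of 69.9 kcal/mol in electronic energy above the minimum at the reactant end of the path at ωB97M-V/def2-TZVP//B3LYP-D3(BJ)/def2-SVP in the gas phase.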